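Which bonds have to be broken and made, and between which labelled atoms, in the step `COC(=O)[C@@H]1C[C@@H:6]2[CH:7]=[C:9](C(=O)OC)[C@H:3]1[O:8][C:1]2=O>>COC(=O)[C@@H]1C[CH:6]=[CH:7][C:9](C(=O)OC)=[CH:3]1.O=[C:1]=[O:8]`? The step drawn here, read from left to right, is a retro-Diels-Alder loss of carbon dioxide from the bicyclic adduct of a 2-pyrone and an alkene. Two bonds have to break, C6-C1 and C3-O8, and no bond forms between atoms that were unconnected. The reactant `COC(=O)[C:9]1=[CH:7][C@H:6]2C[C@@H](C(=O)OC)[C@@H:3]1[O:8][C:1]2=O` is a bicyclic lactone. Its carbocycle has six members: C3, C9, C7, C6, a methylene carbon, and a ring carbon that bears a hydrogen and a methyl ester group and is bonded back to C3. C3 and C6 are the two bridgehead atoms, and each bears one hydrogen. C3 also bears O8 and C6 bears C1, and O8 and C1 are joined as the lactone link, with C1 carrying a carbonyl oxygen. Between the bridgeheads on the other side lies the drawn double bond between C7 and C9; C7 bears a hydrogen and C9 a second methyl ester group. On breaking, C1 and O8 leave with the carbonyl oxygen as carbon dioxide `O=[C:1]=[O:8]`, and O8-C1 rises to a double bond. In the ring, C7-C9 drops to a single bond, while C6-C7 and C9-C3 each rise to a double bond. The new molecule `COC(=O)[C:9]1=[CH:3][C@H](C(=O)OC)C[CH:6]=[CH:7]1` is a cyclohexadiene, its two double bonds joined through C7-C9, with C6 and C3 now each an alkene carbon bearing one hydrogen. Electronic energies in the gas phase, barriers from the reactant at its lowest located minimum; both levels on geometries from B3LYP-D3(BJ)/def2-SVP. This step's barrier is 33.0 kcal/mol at B3LYP/def2-SVP and 34.3 kcal/mol at B3LYP-D3(BJ)/def2-SVP: it moves by +1.3 kcal/mol. Eight of ten of the 244 steps of its class computed alike show a move between -0.7 kcal/mol and +0.2 kcal/mol, with a median of -0.3 kcal/mol: this step lies over the upper end of that span. In the median the class hardly moves, by -0.3 kcal/mol: what matters is the allowance; what carries over to a next step computed alike is the barrier at B3LYP/def2-SVP plus the class's median, with an allowance of 0.5 kcal/mol, as an estimate of the barrier at B3LYP-D3(BJ)/def2-SVP: the sum lay that near in eight of ten or more of the steps counted. Left as it stands, this step's 33.0 kcal/mol at B3LYP/def2-SVP lies 1.3 kcal/mol from its barrier at B3LYP-D3(BJ)/def2-SVP; adding the median gives 32.7 kcal/mol and leaves 1.6 kcal/mol: outside the allowance; for this one step adding the median widens the miss. The 244 steps counted include this step.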